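In the reaction `O=[S@:8]1[O:4][CH2:3][CH:9]=[CH:2][C@@H:1]1c1ccc(Cl)cc1>>O=[S:8]=[O:4].Clc1ccc(/[CH:1]=[CH:2]/[CH:9]=[CH2:3])cc1`, C1 carries a para-chlorophenyl group and one hydrogen and is bonded to S8, while S8 carries an oxygen outside the ring in addition to the ring oxygen O4. C3 is a methylene carbon bonded to O4. The step drawn here, read from left to right, is a retro-hetero-Diels-Alder loss of sulfur dioxide from a sultine to a diene. The reactant is a ring of six atoms, S8, O4, C3, C9, C2 and C1, with a double bond between C2 and C9; C1 and S8 are stereocentres as drawn. The product side holds two separate molecules. One is sulfur dioxide, in which S8 is bonded to O4 and to its oxygen from outside the ring. The other is an open-chain diene with the atoms C1, C2, C9 and C3 in a row and a methylene end at C3. The C1-S8 bond breaks, and the C3-O4 bond breaks. C1-C2 rises to a double bond, C9-C3 rises to a double bond, C2-C9 drops to a single bond, and O4-S8 rises to a double bond. The C1-C2 double bond is drawn trans, with the aryl group and C9 on opposite sides. All energies are electronic energies in the gas phase; one set of geometries, optimised at B3LYP-D3(BJ)/def2-SVP, serves both levels; a reaction energy is the difference between the separate, relaxed molecules of the two sides. At M06-2X/def2-TZVP this step's reaction energy is 7.6 kcal/mol; at ωB97M-V/def2-TZVP it is 6.2 kcal/mol; the shift is -1.4 kcal/mol. Within the class, over 326 counted steps, the same change of level shifts the reaction energy by -2.0 kcal/mol in the median, by -2.5 kcal/mol to -1.1 kcal/mol in eight of ten; among those counted, this step lies inside that span. For a further step of this class, the estimate of the reaction energy at ωB97M-V/def2-TZVP is the value at M06-2X/def2-TZVP less 2.0 kcal/mol, allowing 0.9 kcal/mol, that span's farthest reach from its median; it is the shift's spread that the margin measures: how near either level comes to the true value is another matter. This step by the rule: 7.6 kcal/mol less 2.0 kcal/mol comes to 5.6 kcal/mol; the calculation at ωB97M-V/def2-TZVP has 6.2 kcal/mol; 0.6 kcal/mol apart, inside the margin.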